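`C[C:1](c1ccccc1)=[N+:4]=[N-:3].C1[CH:5]=[CH:6]1`

I start with the bonds. C1-C5 forms. N3-C6 forms. These two new bonds join two molecules, `C[C:1](c1ccccc1)=[N+:4]=[N-:3]` and `C1[CH:5]=[CH:6]1`, into `C[C@@:1]1(c2ccccc2)[N:4]=[N:3][C@@H:6]2C[C@H:5]12`.

Let me read the partners as drawn. In the diazo compound C1 carries a methyl group and a phenyl ring. C1 is doubly bonded to N4, and N4 is doubly bonded to the terminal N3. N4 has the formal positive charge, N3 the negative one. The other partner is a three-membered carbon ring. Its double bond lies between C5 and C6, and a methylene group bridges them.

Now the product. C1 is bonded to C5 and N3 is bonded to C6, so a ring closes through C1, N4, N3, C6 and C5. The three-membered ring stays and shares its C5-C6 edge with the new ring. C1-N4 drops to a single bond. C5-C6 drops to a single bond. The formal charges on the two nitrogens are gone. At the saddle point the reacting atoms form a ring of five atoms.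

My questions are these. Does the path pass through any intermediate? Where on the path does the transition state lie? How do the two new bonds compare there? How high is the climb?

I need conventions before I look at anything computed. For energies, barriers are counted from the complex of the two partners; unless something else is named they are given in electronic energy, in the gas phase, at B3LYP-D3(BJ)/def2-SVP. For bonding, by bond order is meant the Wiberg bond order in the IAO basis.

On the number of stages, the calculation finds that the path runs in one stage.

I walk from the reactant end. The thing to watch is the pair of gaps, carbon to carbon on one side and nitrogen to carbon on the other. On the climb, at 25% of the stretch of the path in which the bonds change the electronic energy at B3LYP-D3(BJ)/def2-SVP in the gas phase is 10.1 kcal/mol above the complex of the two partners, with C1-C5 at 2.37 Å (bond order 0.21), N3-C6 at 2.38 Å (0.20).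

The top is next on my list. In the computed profile the transition state comes at 29% of the stretch of the path in which the bonds change. Judged by how far the bond changes have come, the transition state is early. As for the two new bonds, C1-C5 and N3-C6 are about equally far along at the transition state.

Now the height. The saddle point stands at a barrier of 10.3 kcal/mol in electronic energy above the complex of the two partners at B3LYP-D3(BJ)/def2-SVP in the gas phase. A single-point energy on the same geometry gives a barrier of 12.1 kcal/mol in electronic energy above the complex of the two partners at ωB97M-V/def2-TZVP//B3LYP-D3(BJ)/def2-SVP in the gas phase.

I go on past the top to the product end. What is left to check is where the two contacts stand, in length and in bond order, once the five-membered ring is closed, and where the energy lies. There, at 99% of the stretch of the path in which the bonds change the electronic energy at B3LYP-D3(BJ)/def2-SVP in the gas phase is 44.0 kcal/mol below the complex of the two partners, with C1-C5 at 1.59 Å (bond order 0.94), N3-C6 at 1.58 Å (0.94).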